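Look first at the sulfur. In `CC(=O)C[S:5]C`, S5 carries a methyl group on one side and, on the other, a methylene that leads to a ketone carbonyl. The second molecule, `C1CC1[CH2:7][Cl:8]`, is a cyclopropane ring bearing a chloromethyl group. C7 is the methylene carbon of that group, and it holds Cl8.

What happens to these atoms? The reaction as drawn is `CC(=O)C[S:5]C.C1CC1[CH2:7][Cl:8]>>CC(=O)C[S@+:5](C)[CH2:7]C1CC1.[Cl-:8]`. S5-C7 forms and C7-Cl8 breaks. As drawn, from left to right, this step is a bimolecular alkylation of a sulfide by an alkyl halide to a sulfonium salt. The left side holds two neutral molecules, and the right side holds a sulfonium cation and a chloride anion.

What should the structures alone say about the climb? The forecaster reasoned that the ketone would draw electron density through the methylene and leave S5 less nucleophilic. That should raise the barrier. The forecaster judged the departure of chloride to be the main source of the barrier. The forecaster expected the cyclopropane ring to offer stabilisation at C7 through its bent bonds, and it reasoned that this should pull the barrier down slightly. The forecaster inferred a figure for the barrier from these opposing effects. For the two sides of the reaction, the forecaster expected the products to lie above the reactants in electronic energy, with the ions counted as separated.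

How high is the saddle point, then? What follows is electronic energy at ωB97M-V/def2-TZVP on geometries from B3LYP-D3(BJ)/ma-def2-SVP (with p functions on hydrogen) in a conductor-like polarizable continuum model of acetonitrile wherever nothing else is named, with each barrier counted from the separated molecules; the geometries were optimised in that medium too. The calculation finds a 21.4 kcal/mol barrier in electronic energy above the separated molecules at ωB97M-V/def2-TZVP//B3LYP-D3(BJ)/ma-def2-SVP (with p functions on hydrogen) in a conductor-like polarizable continuum model of acetonitrile. On the height of this climb, the blind forecast of 26.0 kcal/mol for the barrier in electronic energy above the separated molecules at ωB97M-V/def2-TZVP//B3LYP-D3(BJ)/ma-def2-SVP (with p functions on hydrogen) in a conductor-like polarizable continuum model of acetonitrile lies 4.6 kcal/mol over the calculated value.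

Does that figure stay put when the kind of energy changes? Zero-point energy is the first term to bring in, and the step then shows a 21.1 kcal/mol barrier in electronic energy with zero-point energy above the separated molecules at ωB97M-V/def2-TZVP//B3LYP-D3(BJ)/ma-def2-SVP (with p functions on hydrogen) in a conductor-like polarizable continuum model of acetonitrile. Enthalpy comes next, with a 21.6 kcal/mol barrier in enthalpy above the separated molecules at ωB97M-V/def2-TZVP//B3LYP-D3(BJ)/ma-def2-SVP (with p functions on hydrogen) in a conductor-like polarizable continuum model of acetonitrile. Going from electronic energy to free energy (harmonic, 1 atm) at B3LYP-D3(BJ)/ma-def2-SVP (with p functions on hydrogen) in a conductor-like polarizable continuum model of acetonitrile raises the barrier, counted from the separated molecules, by 10.2 kcal/mol. The saddle point then stands at a 31.6 kcal/mol barrier in free energy (harmonic, 1 atm) above the separated molecules at ωB97M-V/def2-TZVP//B3LYP-D3(BJ)/ma-def2-SVP (with p functions on hydrogen) in a conductor-like polarizable continuum model of acetonitrile. The Grimme treatment of the low modes yields a 33.2 kcal/mol barrier in free energy (low modes after Grimme, 1 atm) above the separated molecules at ωB97M-V/def2-TZVP//B3LYP-D3(BJ)/ma-def2-SVP (with p functions on hydrogen) in a conductor-like polarizable continuum model of acetonitrile.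

One choice remains open. The standard state of a dissolved species is the fixed reference concentration to which its free energy is referred. On the molar footing the step has a 29.7 kcal/mol barrier in free energy (harmonic, 1 M) above the separated molecules at ωB97M-V/def2-TZVP//B3LYP-D3(BJ)/ma-def2-SVP (with p functions on hydrogen) in a conductor-like polarizable continuum model of acetonitrile. The same footing with the Grimme treatment gives a 31.3 kcal/mol barrier in free energy (low modes after Grimme, 1 M) above the separated molecules at ωB97M-V/def2-TZVP//B3LYP-D3(BJ)/ma-def2-SVP (with p functions on hydrogen) in a conductor-like polarizable continuum model of acetonitrile.

Where does the step lead? The path shows a reaction energy in electronic energy between the minima at the two ends of the path at ωB97M-V/def2-TZVP//B3LYP-D3(BJ)/ma-def2-SVP (with p functions on hydrogen) in a conductor-like polarizable continuum model of acetonitrile that comes to -1.0 kcal/mol. The geometry level shows a reaction energy in electronic energy between the minima at the two ends of the path at B3LYP-D3(BJ)/ma-def2-SVP (with p functions on hydrogen) in a conductor-like polarizable continuum model of acetonitrile that comes to -4.8 kcal/mol. The two sides show a reaction energy in electronic energy between the separate, relaxed molecules of the two sides at ωB97M-V/def2-TZVP//B3LYP-D3(BJ)/ma-def2-SVP (with p functions on hydrogen) in a conductor-like polarizable continuum model of acetonitrile that comes to 0.9 kcal/mol. The blind forecast of 6.0 kcal/mol for the reaction energy in electronic energy between the separate, relaxed molecules of the two sides at ωB97M-V/def2-TZVP//B3LYP-D3(BJ)/ma-def2-SVP (with p functions on hydrogen) in a conductor-like polarizable continuum model of acetonitrile lies 5.1 kcal/mol over the calculated value.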